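On seeing `C(CC)[NH2+:8][C@:11](OC)([O-:9])[C@]1(N)[C@H]2[C@H](C(=O)O)C[C@@H]1CC2.c1[nH:7][c:1](ccc1)=[O:5]>>C1[C@H]([C@@H]2[C@](N)([C@H]1CC2)[C@:11]([OH:9])(OC)[NH:8]CCC)C(=O)O.[c:1]1([n:7]cccc1)[OH:5]` the forecaster thought of the pyridone as a partner that gives one proton and takes another.

The drawing shows a proton relay through 2-pyridone that turns a zwitterionic tetrahedral adduct into the neutral form.

What can be read off the drawing? On the left, C11 carries O9 with a formal negative charge and N8 with a formal positive charge. The pyridone holds H7 on N7, and O5 is its carbonyl oxygen. Two bonds must form, O9-H7 and H8-O5, and two must break, N8-H8 and N7-H7.

How high should the barrier be? The forecaster reasoned that the separated charges would be very poorly stabilised in the gas phase. It argued that neutralising them should be strongly downhill. The tautomer change of the pyridone was expected to cost little there. The forecaster concluded that the barrier should be very small.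

What should the transition state look like? The forecaster reasoned that O9 would be a far stronger base than O5. It expected O9 to pull H7 over first. It expected the charge developing on the pyridone ring to pull H8 off N8 in turn. The forecaster pictured N7-H7 as strongly stretched at the transition state. The forecaster pictured H8 closer to N8, with H8-O5 a short contact.

How high is the barrier in the calculation?

A neural network potential named OrbMol v2 supplied the structures and energies.

Gas-phase free energy (Grimme's treatment of low modes, 298 K, 1 atm) is meant, counted from the reactant-side minimum; in that minimum the molecules form a single complex.

The step as drawn has a reaction energy that comes to -1.9 kcal/mol from one end of the path to the other, the products lying together as one complex. At this level, and counted from complex to complex, the step is less downhill than the forecaster expected. The saddle point itself gives a barrier that comes to 1.3 kcal/mol; the blind guess of 2.5 kcal/mol for the barrier came out 1.2 kcal/mol too high. The start is one located arrangement of the partners, in one conformer, which need not be the lowest.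

Now the bonds. Bond orders are Wiberg's, by GFN2-xTB.

Where does H7 stand at the saddle point? The reactant has N7-H7 measuring 1.05 Å in the path's first minimum. The saddle point has N7-H7 of length 1.34 Å in the transition state; the forecast of 1.30 Å for N7-H7 came out 0.04 Å too short. The same picture shows O9-H7 at 1.16 Å in the transition structure, and the neutral product has an O9-H7 distance of 0.99 Å at the product end. The bond orders at the saddle point give a bond order of 0.36 for N7-H7 at the saddle beside a bond order of 0.50 for O9-H7.

What of the bonds between heavy atoms? As drawn, O5-C1 becomes a single bond in the product. At the saddle point the pyridone ring shows a bond order of 1.39 for O5-C1 in the transition structure. Around C11 the same picture has a bond order of 1.13 for C11-O9 and a bond order of 0.82 for C11-N8.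

That leaves H8. In the reactant N8 carries this proton, with N8-H8 of length 1.04 Å at the start of the path. The saddle point has N8-H8 of length 1.09 Å at the saddle. The bond orders there come to a bond order of 0.71 for N8-H8 and a bond order of 0.17 for H8-O5. The other product has H8-O5 measuring 1.00 Å at the path's product end. The saddle point shows H8-O5 at 1.52 Å in the transition state; the guess of 1.45 Å for H8-O5 ended up 0.07 Å too short. The potential was trained to match ωB97M-V with def2-TZVPD. To agree with DFT on similar steps, the energy of the saddle point was lowered by three tenths of a kcal/mol.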